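Every bond in this molecule is the same on both sides of the step, the substituents stay on their atoms, and start and end share one drawing: `c1(c(c(cc(c1)C)C)S([N:1]1[CH2:2][CH2:6][CH:3]([N:5](C(=O)CCC)Cc2ccccc2)[CH2:4][CH2:7]1)(=O)=O)C`. The ring at issue is a piperidine, read as C4-C7-N1-C2-C6-C3 and closed by the bond from C3 back to C4. The motion is a piperidine ring passing out of its chair. Only N1 and C3 carry substituents, and C2, C4, C6 and C7 are methylene carbons. N1 holds a sulfonyl group, and the sulfur of that group bears a phenyl ring with methyl groups at both ortho positions and at the para position. C3, across the ring from N1, holds N5, an amide nitrogen with a butanoyl group and a benzyl group on it. Both substituents ride on the ring as it moves, and the motion itself belongs to the ring atoms. Behind both energies and geometries stands a neural network potential, OrbMol v2. The drawing leaves several matters open. Which way does N5 point from the ring in the starting chair? Where does the ring go when it leaves that chair? How far does the puckering of the ring change along the way, and what becomes of the geometry at N1, the sulfonamide nitrogen? What does the step cost in energy, going out and coming back? N5 on C3 is equatorial in the starting chair. The ring begins as a chair and ends as a twist-boat. The potential was built to copy ωB97M-V/def2-TZVPD. At the top the total pucker of the ring comes to 0.60 Å; it is 0.59 Å in the chair and 0.76 Å in the twist-boat. The total of the bond angles around N1 reads 354° at the top, against about 345° in the chair and about 350° in the twist-boat. The energies of this path follow on one scale. Values are gas-phase electronic energy, counted from the first minimum. The ring makes a climb of 10.1 kcal/mol to the saddle point. The barrier comes from a single initial conformer. The step ends 3.9 kcal/mol above its start, and the twist-boat faces a barrier of 6.2 kcal/mol for the way back. Other ways out of this chair, and the other chair, were not computed.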